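Picture yourself in the forecaster's seat. What could it see? The two drawn structures, the list of bonds that change, and the method and medium that the answer was wanted in. What could it not see? Any number from the calculation. The reactant is `[H]/N=[C:8](/C)[N:6](N)[C:2](C)=[C:3]=C` and the product is `[H]/N=[C:8](/C)[C:3](=C)/[C:2](C)=[N:6]/N`.

Read the drawings with me. In the reactant C8 is bonded to N6, and N6 is bonded to C2, which is doubly bonded to C3, the middle carbon of an allene. In the product C8 is bonded to C3. Between the two pictures C8-N6 breaks and C3-C8 forms. C2-C3 drops to a single bond, and C2-N6 rises to a double bond. The reacting atoms N6, C2, C3 and C8 make a ring of four atoms at the saddle point.

How did the forecaster get from there to a barrier? The forecaster reasoned that a thermal shift of a carbon atom over four centres is disfavoured by orbital symmetry, so it expected the climb to be costly. It thought that the substituents could soften this. In the forecaster's view the amino group would enrich N6, and the imine nitrogen on C8 could take up negative charge, so the transition state should be able to separate charge.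

And the position of the saddle point? The forecaster judged the product to be the more stable side, and it expected this to pull the transition state toward the reactant. It also reasoned that a four-centre shift with a heavy migrating carbon could not be very early, so its guess was a central transition state. On the distances it expected the breaking bond to be stretched well beyond its normal length, and it expected the forming bond to be still long.

Now to the calculation, geometry first. The saddle point shows lengths of 1.59 Å for C8-N6 and 1.94 Å for C3-C8 at the transition state. What do bond order and charge mean in what comes next? Here the charges are IAO charges and the bond orders are of Wiberg's kind, in the IAO basis, at B3LYP-D3(BJ)/def2-SVP on the data set's geometries. At the four-membered ring the calculation gives a C8-N6 bond order of 0.74 at the transition state and a C3-C8 bond order of 0.48. For the two bonds that keep their partners it gives a C2-C3 bond order of 1.31 and a C2-N6 bond order of 1.43. On how far each has come: C8-N6 has made 27% of its change in bond order, and C3-C8 has made 48% of its change in bond order. On the two compared: C3-C8 is further along than C8-N6 at the transition state. On the pair as a whole: the two forming and breaking bonds have made 38% of their change in bond order on average at the transition state. And the charges you heard about? The calculation finds C8 with a charge of 0.23 e, C3 with a charge of -0.14 e and N6 with a charge of -0.03 e.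

Now you need energies, and a convention for them: energies are given in electronic energy at B3LYP-D3/TZVP in the gas phase, unless something else is named, and a barrier is counted from the reactant as the data set optimised it on its own. The RGD1 data set reports no path followed from this saddle point at a DFT level; it assigned the saddle point to this reaction with a trained classifier; the energies, at B3LYP-D3/TZVP, are the set's own, and the bond orders and charges are ours, at B3LYP-D3(BJ)/def2-SVP on the set's geometries. The data set lists this step in the opposite direction: the side told here as the reactant is the one that it lists as the product, and the barrier told here is counted from the data set's own energies of the saddle point and of that side.

How high is the climb? The calculation gives a barrier in electronic energy at B3LYP-D3/TZVP in the gas phase (above the reactant as the data set optimised it on its own) that comes to 41.0 kcal/mol. For the two sides set against each other it gives a reaction energy of -21.5 kcal/mol in electronic energy at B3LYP-D3/TZVP in the gas phase (between the molecules of the two sides, each as the data set optimised it on its own). The way back has a 62.5 kcal/mol reverse barrier in electronic energy at B3LYP-D3/TZVP in the gas phase (above the product as the data set optimised it on its own).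

That leaves the verdicts, item by item. On the barrier: the blind forecast of 34.0 kcal/mol for the barrier in electronic energy at B3LYP-D3/TZVP in the gas phase (above the reactant as the data set optimised it on its own) lies 7.0 kcal/mol under the calculated value. On the position of the saddle point: the blind forecast that the transition state would be central does not hold: the transition state is early. On the breaking bond: the blind forecast of 1.92 Å for C8-N6 at the transition state is 0.33 Å longer than the calculated value. On the forming bond: the forecast of 2.10 Å for C3-C8 is 0.16 Å longer than the calculated value.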